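`CC[C@H:9](C[Si](C)(C)C)[C:4](=O)[N:7]=[N+:2]=[N-:5]`

The question is which bonds change in the step below and how high its barrier stands. The reacting carbon C4 is a carbonyl carbon: it bears a double-bonded oxygen, the azide chain through N7, and a branched alkyl group through C9. C9 is a stereocentre and bears one hydrogen, an ethyl group and a trimethylsilylmethyl group, whose methylene links C9 to a silicon atom with three methyl groups. The azide chain runs N7, N2, N5, with a formal positive charge on N2 and a formal negative charge on N5. The reaction as drawn is `CC[C@H:9](C[Si](C)(C)C)[C:4](=O)[N:7]=[N+:2]=[N-:5]>>CC[C@H:9](C[Si](C)(C)C)[N:7]=[C:4]=O.[N:2]#[N:5]`. As drawn, from left to right, this step is a Curtius rearrangement.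

The left side holds one molecule, an acyl azide; the right side holds two, an isocyanate and dinitrogen. No bond to silicon changes, and none in the ethyl group. The carbon-oxygen double bond at C4 is drawn on both sides. Two bonds break and one forms. C9-C4 breaks, so the alkyl group parts from the carbonyl carbon. N7-N2 breaks, so N2 and N5 part from the chain as one unit. C9-N7 forms, so the alkyl group, with C9 still bearing its hydrogen, ethyl group and trimethylsilylmethyl group, now stands on N7. C4-N7 rises to a double bond, which leaves C4 with two double bonds, to N7 and to oxygen, and with no carbon neighbour. N2-N5 rises to a triple bond in dinitrogen, a molecule of these two atoms alone.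

The geometries come from B3LYP-D3(BJ)/def2-SVP; the barriers, electronic energies in the gas phase, count from the reactant at its lowest located minimum. This step's barrier is 33.9 kcal/mol at B3LYP/def2-SVP and 34.5 kcal/mol at B3LYP-D3(BJ)/def2-SVP: it moves by +0.6 kcal/mol. The class's own record, 203 steps computed alike: a median move of +0.3 kcal/mol, eight of ten from -0.2 kcal/mol to +0.6 kcal/mol: this step lies at the upper edge of that span. A small median move, +0.3 kcal/mol: on a next step of this class computed alike allow for 0.5 kcal/mol around the barrier at B3LYP/def2-SVP with the median added: so near the sum came to the barrier at B3LYP-D3(BJ)/def2-SVP in eight of ten or more of these steps. Held against this step: the sum, 34.2 kcal/mol, lies 0.3 kcal/mol from the barrier at B3LYP-D3(BJ)/def2-SVP, 34.5 kcal/mol: inside the allowance. B3LYP-D3(BJ)/def2-SVP puts this step's barrier too high: on the same geometries ωB97M-V/def2-TZVP gives 26.8 kcal/mol.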